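The bonds that have to be made and broken are read from the labelled reaction `Fc1ccc([C:6]([CH:5]=[CH2:3])=[CH2:4])cc1.[CH2:1]=[CH2:8]>>Fc1ccc([C:6]2=[CH:5][CH2:3][CH2:1][CH2:8][CH2:4]2)cc1`. As drawn, from left to right, this step is a Diels-Alder reaction. Two bonds have to be made: C3-C1 and C4-C8. No pair of atoms is parted in the drawn change. C3-C5, C6-C4 and C1-C8 are double bonds in the reactants, and each drops to a single bond. C5-C6, the single bond that joins the two double bonds of the diene, rises to a double bond. The diene is `[CH2:3]=[CH:5][C:6](=[CH2:4])c1ccc(F)cc1`, a chain of four carbon atoms in the sequence C3, C5, C6, C4. Its two ends, C3 and C4, are methylene carbons, each with two hydrogen atoms. The inner carbon C5 carries one hydrogen atom. The inner carbon C6 carries no hydrogen atom and bears a para-fluorophenyl group, a benzene ring with a fluorine atom para to C6. None of the atoms of that ring carries a label, and none of its bonds stands among those that change. The partner is ethene, `[CH2:1]=[CH2:8]`, whose two methylene carbons C1 and C8 bear hydrogen atoms alone. C1 becomes attached to C3, and C8 to C4. The product `Fc1ccc([C:6]2=[CH:5][CH2:3][CH2:1][CH2:8][CH2:4]2)cc1` holds a new ring of six carbon atoms, closed by C3-C1 and C4-C8, with its one double bond at C5-C6; C6 bears the para-fluorophenyl group, and C5 keeps its hydrogen atom. The geometries come from B3LYP-D3(BJ)/def2-SVP; the barriers, electronic energies in the gas phase, count from the separated molecules. Between M06-2X/def2-TZVP and ωB97M-V/def2-TZVP this step's barrier moves by +1.3 kcal/mol: from 19.3 kcal/mol to 20.6 kcal/mol. In its class, 3,831 steps computed alike, the same change comes to +0.7 kcal/mol in the median and to between -0.2 kcal/mol and +1.2 kcal/mol in eight of ten: this step lies over the upper end of that span. The barrier at M06-2X/def2-TZVP with the class's median added came within 0.9 kcal/mol of the barrier at ωB97M-V/def2-TZVP in eight of ten or more of these steps: allow for as much on a next step of the class. For this step too the sum came within the allowance: 20.0 kcal/mol, 0.6 kcal/mol from its barrier at ωB97M-V/def2-TZVP.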